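`Fc1cccc([C@:2]23O[C@H:4]([CH:7]=[CH:3]2)[C:9](C(F)(F)F)=[C:6]3C(F)(F)F)c1>>Fc1cccc(-[c:2]2o[cH:4][c:9](C(F)(F)F)[c:6]2C(F)(F)F)c1.[CH:3]#[CH:7]`

`FC(F)(F)[C:9]1=[C:6](C(F)(F)F)[C@:2]2(c3ccccc3Cl)O[C@H:4]1[CH:7]=[CH:3]2>>FC(F)(F)[c:9]1[c:6](C(F)(F)F)[c:2](-c2ccccc2Cl)o[cH:4]1.[CH:3]#[CH:7]`

Read from left to right, both reactions drawn here are of one class: each is a retro-Diels-Alder loss of an alkyne from a 7-oxanorbornadiene to a furan.

Same in both the 3-fluorophenyl member and the 2-chlorophenyl member: a bicycle with two bridgehead carbons, C2 and C4, linked by three bridges. One bridge is a single oxygen atom. One is C3 and C7, joined by a double bond, each with a hydrogen. The third is C6 and C9, also joined by a double bond, each with a trifluoromethyl group. C4 carries a hydrogen.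

Bond changes, same for both: C2-C3 and C4-C7 break, and this releases the C3 and C7 bridge as a separate molecule. No bond forms between atoms that were apart. The rest is a reshuffling of bonds already there: C7-C3 becomes the triple bond of acetylene, C2-C6 rises to a double bond, C9-C4 rises to a double bond, and C6-C9 drops to a single bond. The oxygen keeps its bonds to C2 and C4.

The one group that differs is the aryl group on C2, and C2 is itself a reacting atom, an end of the breaking C2-C3 bond. The halogen is further off, on the phenyl ring: fluorine on the meta carbon in the 3-fluorophenyl member, chlorine on the ortho carbon in the 2-chlorophenyl member.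

Products: acetylene plus a furan, a five-membered ring of one oxygen and four carbons. The furan has the aryl group on C2, trifluoromethyl groups on C6 and C9, and a hydrogen on C4.

The barriers are given in electronic energy, all of them at B3LYP-D3(BJ)/def2-SVP; each structure is the one optimised in the gas phase, with the solvent model added by a single-point calculation; at 1.0 kcal/mol or less a gap counts as too close to call; the zero of both barriers is the reactant at its lowest located minimum.

In the gas phase the barrier is 34.0 kcal/mol for the 3-fluorophenyl member and 36.3 kcal/mol for the 2-chlorophenyl member, a gap of 2.3 kcal/mol with the 3-fluorophenyl member as the lower.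

In a conductor-like polarizable continuum model of acetonitrile the calculation gives 34.2 kcal/mol for the 3-fluorophenyl member and 35.8 kcal/mol for the 2-chlorophenyl member: the two lie 1.6 kcal/mol apart, and the 3-fluorophenyl member has the lower barrier.

With the change of medium the 3-fluorophenyl member's barrier moves by +0.2 kcal/mol and the 2-chlorophenyl member's by -0.5 kcal/mol: the gap (the 2-chlorophenyl member's barrier less the 3-fluorophenyl member's) goes from +2.3 kcal/mol to +1.6 kcal/mol and so moves by 0.7 kcal/mol.

Over 202 counted pairs, made of 157 reactions of this class, 0.2 kcal/mol is the median size of a barrier's move and 0.3 kcal/mol that of a gap's; eight of ten gaps move by 0.5 kcal/mol or less; the order that is called in the gas phase, in 95 pairs, stands in the conductor-like model of acetonitrile in 90, is turned round in none and is too close to call in 5; this pair is among those counted.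

As for a further pair of this class, take the gap in the gas phase as the estimate of the gap in the conductor-like model of acetonitrile, usually to within 0.5 kcal/mol; the barriers themselves move no further in this class: 0.2 kcal/mol in the median against 0.3 kcal/mol; what is counted is what the change of medium does to a pair's gap, not the error of the continuum model.

The gap of this pair moves by 0.7 kcal/mol, which lies beyond the 0.5 kcal/mol that covers eight cases of ten; the pair's order holds: the 3-fluorophenyl member has the lower barrier in the gas phase and in the conductor-like model of acetonitrile.

How often such an estimate holds was counted on some computed cases of the class; for further cases it may hold less often.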